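`[H]/[N:7]=[C:5](\C)O.C/[N:6]=[CH:4]/N`

C4 carries an amino group and is doubled to N6, and N6 carries a methyl group. C5 carries a methyl group and a hydroxyl group and is doubled to N7, and N7 carries a hydrogen. The reaction as drawn is `[H]/[N:7]=[C:5](\C)O.C/[N:6]=[CH:4]/N>>C[N:6]1[CH:4](N)[NH:7][C:5]1(C)O`. C4-N7 and N6-C5 are the new bonds. C4-N6 drops to a single bond and C5-N7 drops to a single bond. The drawn product holds a ring of four atoms.

What would one expect from these groups alone? The forecaster reasoned that the amino group on C4 would push electron density onto N6 and make N6 the nucleophile. C5 was expected to be the more electrophilic carbon of the pair. The forecaster concluded that N6-C5 would change before C4-N7. Negative charge should gather on N7 in that event, and positive charge should gather on the fragment around C4. The forecaster pictured a path in two stages that would pass through one saddle. The transition state should sit in a central position along the path. The forecaster argued that nothing would stabilise the separated charges and that this would add to the barrier, but that premise is mistaken for the positive charge, which the amino group on C4 would stabilise by resonance.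

Two conventions apply to everything that comes next. The level is B3LYP-D3(BJ)/def2-SVP in the gas phase and the energies are given in electronic energy, unless something else is named; a barrier is counted from the complex of the two partners. By bond order is meant the Wiberg bond order in the IAO basis, by charge the IAO charge.

Where does the transition state lie? The transition state lies at 37% of the stretch of the path in which the bonds change. The two bonds to look at are C4-N7 and N6-C5. 37% into the stretch of the path in which the bonds change, the electronic energy at B3LYP-D3(BJ)/def2-SVP in the gas phase stands at 56.5 kcal/mol above the complex of the two partners; C4-N7 is 2.12 Å long (bond order 0.28), N6-C5 is 1.89 Å long (0.43). The blind forecast that the transition state would be central does not hold: judged by how far the bond changes have come, the transition state is early.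

How high is the climb? The calculation finds a barrier in electronic energy above the complex of the two partners at B3LYP-D3(BJ)/def2-SVP in the gas phase that comes to 56.5 kcal/mol. Beside it stands a barrier in electronic energy above the complex of the two partners at ωB97M-V/def2-TZVP//B3LYP-D3(BJ)/def2-SVP in the gas phase that comes to 56.9 kcal/mol. As for the height, the blind forecast of 38.0 kcal/mol for the barrier in electronic energy above the complex of the two partners at B3LYP-D3(BJ)/def2-SVP in the gas phase was 18.5 kcal/mol too low.

How many stages does the path have? The blind forecast that the path would run in two stages does not hold: the path runs in one stage.

Do N6-C5 and C4-N7 change together or one after the other? N6-C5 reaches half of its change at 39% of the stretch of the path in which the bonds change, and C4-N7 reaches half of its change at 49% of that stretch. On the sequence of the two bonds, the blind forecast that N6-C5 would change before C4-N7 along the path has the numbers leaning in its favour: they put N6-C5 ahead, though not by enough on every measure for a firm call.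

The path then goes on to the close of this stretch, and C4-N7 and N6-C5 are again the bonds to read. 100% into the stretch of the path in which the bonds change, the electronic energy at B3LYP-D3(BJ)/def2-SVP in the gas phase stands at 17.0 kcal/mol above the complex of the two partners; C4-N7 is 1.62 Å long (bond order 0.87), N6-C5 is 1.52 Å long (0.90).

At 100% of that stretch the path is not yet at its end: the energy there lies 5.7 kcal/mol above the minimum at the product end of the path. The calculation gives a reaction energy of 11.3 kcal/mol in electronic energy between the minima at the two ends of the path at B3LYP-D3(BJ)/def2-SVP in the gas phase.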